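Bonds to make in `CO/[CH:9]=[CH:2]/[CH:5]=[CH2:4].O=C1C=C(Cl)C(=O)[CH:8]=[CH:7]1>>CO[C@H:9]1[CH:2]=[CH:5][CH2:4][C@@H:8]2C(=O)C(Cl)=CC(=O)[C@H:7]12`: C4-C8 and C9-C7, each a new bond. Nothing has to break outright. The rest is a reshuffle of double bonds: C4-C5 drops to a single bond, C2-C9 drops to a single bond, C8-C7 drops to a single bond, and C5-C2 rises to a double bond. The methoxy group stays on C9, and C4 starts out as the methylene end of the chain. The ring double bond that carries the chlorine is drawn unchanged on both sides. In the product, C4, C5, C2, C9, C7 and C8 make up a new six-membered ring, fused to the chlorine-bearing ring.

As drawn, from left to right, this step is a Diels-Alder reaction.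

I have one set of structures here: the saddle point and the minima on both sides were optimised at B3LYP-D3(BJ)/def2-SVP in the gas phase. At the saddle point the reacting atoms form a ring of six atoms, and the structure is exo. The other two levels, ωB97M-V/def2-TZVP and then ωB97X-D/6-311+G(d,p), are single points on those structures.

Open questions for later me: how high is the barrier at each of the three levels, and how many kcal/mol separate each single point from the optimisation's own number? What does each level say about the reaction energy?

Convention for everything below: read every energy as electronic energy at B3LYP-D3(BJ)/def2-SVP in the gas phase unless the sentence names something else, and every barrier as measured from the separated molecules.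

Shifts come ahead of the barriers in these notes. On the first single point, going from B3LYP-D3(BJ)/def2-SVP to ωB97M-V/def2-TZVP//B3LYP-D3(BJ)/def2-SVP, in electronic energy in the gas phase, raises the barrier, counted from the separated molecules, by 7.2 kcal/mol. On the second single point, going from B3LYP-D3(BJ)/def2-SVP to ωB97X-D/6-311+G(d,p)//B3LYP-D3(BJ)/def2-SVP, in electronic energy in the gas phase, raises the barrier, counted from the separated molecules, by 5.9 kcal/mol.

So what do the barriers themselves come to? The optimisation itself carries a 7.5 kcal/mol barrier above the separated molecules, in electronic energy at B3LYP-D3(BJ)/def2-SVP in the gas phase. The first single point carries a 14.7 kcal/mol barrier above the separated molecules, in electronic energy at ωB97M-V/def2-TZVP//B3LYP-D3(BJ)/def2-SVP in the gas phase. The second single point carries a 13.4 kcal/mol barrier above the separated molecules, in electronic energy at ωB97X-D/6-311+G(d,p)//B3LYP-D3(BJ)/def2-SVP in the gas phase.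

Now the other end of the path: the product `CO[C@H]1C=CC[C@@H]2C(=O)C(Cl)=CC(=O)[C@H]12` against the separated reactants. The optimisation itself carries a -36.9 kcal/mol reaction energy between the separate, relaxed molecules of the two sides, in electronic energy at B3LYP-D3(BJ)/def2-SVP in the gas phase. The first single point comes to a -40.1 kcal/mol reaction energy between the separate, relaxed molecules of the two sides, in electronic energy at ωB97M-V/def2-TZVP//B3LYP-D3(BJ)/def2-SVP in the gas phase. The second single point comes to a -41.1 kcal/mol reaction energy between the separate, relaxed molecules of the two sides, in electronic energy at ωB97X-D/6-311+G(d,p)//B3LYP-D3(BJ)/def2-SVP in the gas phase.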